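In `O=C(C(F)(F)F)[C:4]#[N+:1][S-:9].C[CH:3]=[O:7]>>C[C@H:3]1[S:9][N:1]=[C:4](C(=O)C(F)(F)F)[O:7]1`, a ketone carbonyl bearing a trifluoromethyl group sits directly on C4, the carbon end of the nitrile sulfide `O=C([C:4]#[N+:1][S-:9])C(F)(F)F`, whose sulfur end, S9, carries the formal negative charge, with the formal positive charge on N1. The step drawn here, read from left to right, is a 1,3-dipolar cycloaddition of a nitrile sulfide to a carbonyl group. The partner is acetaldehyde, `C[CH:3]=[O:7]`, whose carbonyl carbon C3 bears a methyl group and a hydrogen and whose carbonyl oxygen is O7. Two bonds form: C4-O7 joins the carbon end of the nitrile sulfide to the carbonyl oxygen, and S9-C3 joins its sulfur end to the carbonyl carbon. The triple bond C4-N1 is drawn as a double bond in the product, and O7-C3 drops to a single bond. The product `C[C@@H:3]1[O:7][C:4](C(=O)C(F)(F)F)=[N:1][S:9]1` is a five-membered ring with no formal charges. C3 there bears four different groups, namely the methyl group, the hydrogen, S9 and O7, and the drawing gives it one configuration. The barriers told here are electronic energies, all at B3LYP-D3(BJ)/def2-SVP; nothing was optimised in a solvent model: the gas-phase geometries are kept, and the energy in such a model is computed on them as they are; a barrier is counted from the separated molecules. For this step a barrier of 2.9 kcal/mol in the gas phase stands beside one of 4.1 kcal/mol in a conductor-like polarizable continuum model of toluene, a shift of +1.2 kcal/mol with the change of medium. Across the 52 steps counted in this class, the median shift of the barrier is +1.9 kcal/mol; eight of ten lie between +1.2 kcal/mol and +2.7 kcal/mol; this step is one of the counted; it lies at the lower edge of that span. Where a further step of this class comes in, the estimate of the barrier in the conductor-like model of toluene is the value in the gas phase plus 1.9 kcal/mol; that estimate has a margin of 0.8 kcal/mol, the farthest that the span runs from its median; the margin takes up the spread of the shift: how near a continuum model comes to a real solvent is another matter. Taking this step as the case, 2.9 kcal/mol plus 1.9 kcal/mol is 4.8 kcal/mol; computed in the conductor-like model of toluene, the barrier is 4.1 kcal/mol; the gap, 0.7 kcal/mol, lies inside the margin; without the 1.9 kcal/mol of the rule the gap is 1.2 kcal/mol.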